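Look at the board with me: `N#C[C:9]1=[CH:3]CCCC1.C[C:1](=[O:6])[O:2][OH:7]>>N#C[C@:9]12CCCC[C@H:3]1[O:7]2.C[C:1]([OH:6])=[O:2]`. What sits on the reacting atoms? C9 carries the cyano group, and C3, its partner in the double bond, carries one hydrogen. Both atoms belong to the ring. That ring in `N#CC1=CCCCC1` has six atoms. Now turn to the other molecule. O7 carries H7 and is bonded to O2, and O2 is bonded to C1, which also holds O6 and a methyl group.

What has to change to get to the right-hand side? C9-O7 forms and C3-O7 forms. O7-O2 breaks, O7-H7 breaks and H7-O6 forms. C9-C3 drops to a single bond, C1-O6 drops to a single bond, and O2-C1 rises to a double bond. The product `N#C[C@]12CCCC[C@H]1O2` holds a new ring of three atoms.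

The step drawn here, read from left to right, is an epoxidation of an alkene by a peracid (the Prilezhaev reaction).

That leaves you with two open questions. How high is the climb to the saddle point? And when you quote that height, how much of it depends on the method you chose?

Barriers are counted from the separated molecules; unless something else is named they are given in electronic energy, in the gas phase, at ωB97M-V/def2-TZVP//B3LYP-D3(BJ)/def2-SVP. For this step the calculation arrives at a barrier in electronic energy above the separated molecules at ωB97M-V/def2-TZVP//B3LYP-D3(BJ)/def2-SVP in the gas phase that comes to 26.8 kcal/mol.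

Does that height stay put when the method changes? Hold the structures fixed and vary one thing alone, the level. Keeping the structures of the saddle point and of the minima on both sides as B3LYP-D3(BJ)/def2-SVP gave them, the barrier in electronic energy above the separated molecules in the gas phase is 13.4 kcal/mol at B3LYP-D3(BJ)/def2-SVP, 28.0 kcal/mol at M06-2X/6-31G(d), 19.4 kcal/mol at PBE0-D3(BJ)/def2-TZVP, 24.5 kcal/mol at ωB97X-D/def2-SVP and 26.8 kcal/mol at ωB97M-V/def2-TZVP.

How large is each shift against the level that supplied the geometries? Take the levels one at a time. For the first, in electronic energy in the gas phase, the change from B3LYP-D3(BJ)/def2-SVP to PBE0-D3(BJ)/def2-TZVP//B3LYP-D3(BJ)/def2-SVP raises the barrier, counted from the separated molecules, by 6.1 kcal/mol. For the second, in electronic energy in the gas phase, the change from B3LYP-D3(BJ)/def2-SVP to ωB97X-D/def2-SVP//B3LYP-D3(BJ)/def2-SVP raises the barrier, counted from the separated molecules, by 11.1 kcal/mol. For the third, in electronic energy in the gas phase, the change from B3LYP-D3(BJ)/def2-SVP to M06-2X/6-31G(d)//B3LYP-D3(BJ)/def2-SVP raises the barrier, counted from the separated molecules, by 14.6 kcal/mol.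

And where does the step lead, once the path has passed the saddle point? The calculation finds a -47.9 kcal/mol reaction energy in electronic energy between the minima at the two ends of the path at B3LYP-D3(BJ)/def2-SVP in the gas phase. Beside it stands a -49.1 kcal/mol reaction energy in electronic energy between the minima at the two ends of the path at ωB97M-V/def2-TZVP//B3LYP-D3(BJ)/def2-SVP in the gas phase.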